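`C=CC[N:8]=[N+:4]=[N-:1].COCC[C:3]#[CH:5]`

N8-C3 and N1-C5 are the two bonds that have to be made in `C=CC[N:8]=[N+:4]=[N-:1].COCC[C:3]#[CH:5]>>C=CC[n:8]1[n:4][n:1][cH:5][c:3]1CCOC`. N8 is the azide nitrogen that carries the allyl group, and N1 is the terminal nitrogen of the azide. C3 is the alkyne carbon that carries the methoxyethyl chain, and C5 is the alkyne carbon that carries hydrogen.

What do the two new bonds build? They close a five-membered ring of N8, N4, N1, C5 and C3, with the allyl group on N8 and the methoxyethyl chain on the neighbouring C3. N8-N4, N4-N1 and C3-C5 all end up as bonds of that ring. As drawn, from left to right, this step is a 1,3-dipolar cycloaddition of an azide to an alkyne.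

Where does the calculation stand? The saddle point and the minima on both sides were optimised at one level, B3LYP-D3(BJ)/def2-SVP, and every other level named below is a single point on those structures. At the saddle point the reacting atoms form a ring of five atoms. How high is the barrier to reach it, and how far does that number differ from level to level? The level is B3LYP-D3(BJ)/def2-SVP in the gas phase, the energies are given in electronic energy and a barrier is counted from the separated molecules, unless something else is named.

So how high is it? The optimised structures themselves lead to a barrier that comes to 13.2 kcal/mol in electronic energy above the separated molecules at B3LYP-D3(BJ)/def2-SVP in the gas phase. The next single point yields a barrier that comes to 18.0 kcal/mol in electronic energy above the separated molecules at B3LYP-D3(BJ)/def2-TZVP//B3LYP-D3(BJ)/def2-SVP in the gas phase. Turning to another functional, the calculation arrives at a barrier that comes to 13.1 kcal/mol in electronic energy above the separated molecules at PBE0-D3(BJ)/def2-SVP//B3LYP-D3(BJ)/def2-SVP in the gas phase. Its partner in the series brings a barrier that comes to 17.1 kcal/mol in electronic energy above the separated molecules at PBE0-D3(BJ)/def2-TZVP//B3LYP-D3(BJ)/def2-SVP in the gas phase. Then comes a barrier that comes to 19.3 kcal/mol in electronic energy above the separated molecules at M06-2X/6-311+G(d,p)//B3LYP-D3(BJ)/def2-SVP in the gas phase. The series closes with a barrier that comes to 19.8 kcal/mol in electronic energy above the separated molecules at ωB97M-V/def2-TZVP//B3LYP-D3(BJ)/def2-SVP in the gas phase.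

What is released once the ring has closed? The geometry's own level has a reaction energy that comes to -76.2 kcal/mol in electronic energy between the separate, relaxed molecules of the two sides at B3LYP-D3(BJ)/def2-SVP in the gas phase. Beside it stands a reaction energy that comes to -66.9 kcal/mol in electronic energy between the separate, relaxed molecules of the two sides at B3LYP-D3(BJ)/def2-TZVP//B3LYP-D3(BJ)/def2-SVP in the gas phase. The next pair of entries opens with a reaction energy that comes to -85.4 kcal/mol in electronic energy between the separate, relaxed molecules of the two sides at PBE0-D3(BJ)/def2-SVP//B3LYP-D3(BJ)/def2-SVP in the gas phase. The second of that pair is a reaction energy that comes to -77.7 kcal/mol in electronic energy between the separate, relaxed molecules of the two sides at PBE0-D3(BJ)/def2-TZVP//B3LYP-D3(BJ)/def2-SVP in the gas phase. Next in the series is a reaction energy that comes to -74.3 kcal/mol in electronic energy between the separate, relaxed molecules of the two sides at M06-2X/6-311+G(d,p)//B3LYP-D3(BJ)/def2-SVP in the gas phase. The last entry is a reaction energy that comes to -74.9 kcal/mol in electronic energy between the separate, relaxed molecules of the two sides at ωB97M-V/def2-TZVP//B3LYP-D3(BJ)/def2-SVP in the gas phase.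

How far does each barrier lie from the one at the geometry's own level? Taking the levels in the same order, with B3LYP-D3(BJ)/def2-SVP as the reference, B3LYP-D3(BJ)/def2-TZVP//B3LYP-D3(BJ)/def2-SVP gives a barrier, counted from the separated molecules, that is 4.8 kcal/mol higher, in electronic energy in the gas phase. For the second single point, with B3LYP-D3(BJ)/def2-SVP as the reference, PBE0-D3(BJ)/def2-SVP//B3LYP-D3(BJ)/def2-SVP moves the barrier, counted from the separated molecules, by no more than 0.1 kcal/mol, in electronic energy in the gas phase: the two values count as about the same. For the third, with B3LYP-D3(BJ)/def2-SVP as the reference, PBE0-D3(BJ)/def2-TZVP//B3LYP-D3(BJ)/def2-SVP gives a barrier, counted from the separated molecules, that is 3.9 kcal/mol higher, in electronic energy in the gas phase. For the fourth, with B3LYP-D3(BJ)/def2-SVP as the reference, M06-2X/6-311+G(d,p)//B3LYP-D3(BJ)/def2-SVP gives a barrier, counted from the separated molecules, that is 6.1 kcal/mol higher, in electronic energy in the gas phase. Finally, with B3LYP-D3(BJ)/def2-SVP as the reference, ωB97M-V/def2-TZVP//B3LYP-D3(BJ)/def2-SVP gives a barrier, counted from the separated molecules, that is 6.6 kcal/mol higher, in electronic energy in the gas phase.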